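A pyridine ring and a thiophene ring lie at the two ends of `[NH:7]([c:6]1[n:2]nc(o1)-c1sccc1)[C:1](=[O:8])[c:4]1[n:5]c(C(F)(F)F)ccc1`, and an oxadiazole ring stands between them. The thiophene is joined directly to one carbon of the oxadiazole by a single bond. The other carbon of that ring is C6, which is bonded to the ring oxygen, to N2 and to N7. The pyridine is joined to the oxadiazole through the amide chain C4-C1-N7-C6. Of the two pyridine carbons bonded to N5, C4 carries the carbonyl carbon C1, and the other carries a trifluoromethyl group. No bond forms or breaks: this is a rotation about the bond from carbon to nitrogen in an N-aryl amide. The axis is C1-N7. C1 holds O8 and C4, while N7 holds H7 and C6. N5 sits one bond away from C4, on the pyridine edge that can face the amide hydrogen. The thiophene and the trifluoromethyl group occupy the outer ends of the molecule, away from the axis. Both energies and geometries come from OrbMol v2 (a neural network potential). The drawing leaves several matters open. How far does C1-N7 stretch on the way up? Does C1-C4 respond as well? Does N7 keep its three bonds in one plane? What becomes of the contact between H7 and N5? Does the oxadiazole stay still while the amide turns, and how high does the barrier lie? The potential imitates ωB97M-V/def2-TZVPD. Before the turn C6 stands on the side of O8, and after the turn H7 does. At the transition state the torsion angle O8-C1-N7-H7 comes to 121°; it is about 180° before the turn and about 0° after the turn. The torsion O8-C1-N7-C6 reads -115° at the transition state, against about 0° before the turn and about -160° after the turn. At the saddle point C6 and H7 straddle the carbonyl plane and lean away from O8. C1-N7 is 1.37 Å before the turn, 1.45 Å in the transition structure and 1.38 Å after the turn. Before the turn the sum of the three bond angles at N7 is 360°, at the saddle point about 335°, after the turn 357°. H7···N5 passes from 2.2 Å before the turn to 2.6 Å in the transition state and to 3.8 Å after the turn. The group joined through N7-C6 turns as well, and at the transition state the twist about N7-C6 (zero when flat) comes to about 25°; it is about 5° before the turn and about 65° after the turn. At the saddle point C1-C4 is 1.50 Å; it is 1.51 Å before the turn and 1.51 Å after the turn. The zero is the first minimum, in gas-phase electronic energy. The turn has a barrier of 12.6 kcal/mol. The path started from a single initial conformer. The end lies 1.7 kcal/mol above the start, leaving 10.9 kcal/mol for the reverse step. Just one of the two ways over the top was calculated.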